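Across this step every atom keeps its bonds, and start and end carry the same drawing, with each ring system and each substituent in place. The step, each time, is a turn around the bond that joins two aromatic rings, through the plane. The answer below first reads each structure, then takes up the energies. The origin of both geometries and energies is OrbMol v2, a neural network potential.

Compound P is drawn as `c12[o:6][c:5]([c:2](c(=O)c1ccc(C)c2)O)-[c:4]1[c:3](cc(c[c:1]1OC)OC)/[CH:7]=C/c1ccc(cc1)OC`. Its axis, C4-C5, joins a benzene ring carrying methoxy groups and a methoxystyryl arm to a hydroxychromone ring system, whose fused benzene ring bears a methyl group. Of the four atoms beside the axis of compound P, C1 bears a methoxy group, C3 bears an alkene or imine carbon, O6 is bare and C2 bears a hydroxy group.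

Compound Q is drawn as `Cl[c:8]1[c:9](-[c:14]2[c:13](/C=[N:15]/N3/C(=C\C(OC)=O)C(NC3=S)=O)c[nH][n:10]2)[cH:11]cc(c1)Cl`. Here C14-C9 joins a pyrazole ring to a benzene ring bearing chlorines, and an imine arm on C13 leads through N15 to a thiohydantoin ring with a methyl ester side chain. Of the four atoms beside the axis of compound Q, N10 is bare, C13 bears an alkene or imine carbon, C11 bears a hydrogen and C8 bears a chlorine.

Compound R is drawn as `[cH:22]1[c:23](-[c:19]2[n:20]c3sccn3[c:18]2/[CH:16]=N/N/C(N)=N\[H])[c:21](ccc1O)O`. The bond C19-C23 joins the imidazole part of a fused imidazole and thiazole ring system to a benzene ring bearing hydroxy groups, and the arm on C18 runs through a hydrazone link to a guanidine end. Around C19-C23 of compound R, C21 bears a hydroxy group, C22 bears a hydrogen, C18 bears an alkene or imine carbon and N20 is bare. The molecules differ in more than the groups beside the axis.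

How do the barriers of these molecules rank? The answer rests on a single method throughout. The potential was built to copy ωB97M-V with def2-TZVPD. All values below are read on this footing. Gas-phase electronic energy is meant, measured from the starting minimum.

The calculation yields a barrier of 14.2 kcal/mol for compound P. One starting conformer of each molecule was followed. At the saddle point C3 of compound P faces O6 and C1 faces C2. On the edge where C3 of compound P faces O6, the closest contact at the transition state is H7···O6 at 2.33 Å. The angle between the two ring planes of compound P moves from about 60° through 2° in the transition structure to about 70°. The end of compound P lies at 0.6 kcal/mol against the start, which counts as level.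

The path for the next molecule passes over an 8.3 kcal/mol barrier for compound Q. Going through the plane brings C13 of compound Q past C11 and N10 past C8. Where C13 of compound Q passes C11, N15···H11 closes to 1.99 Å at the saddle point. The angle between the two ring planes of compound Q reads 1° in the transition state, against about 60° in the first minimum and about 65° in the second minimum. End minus start of compound Q comes to 0.9 kcal/mol, and the two count as level.

The search on the last path locates a saddle point 2.9 kcal/mol above the start for compound R. At the transition state C18 of compound R faces C22 and N20 faces C21. Where C18 of compound R passes C22, H16···H22 closes to 1.81 Å in the transition structure. The twist of one ring against the other of compound R moves from about 35° through 4° at the transition state to about 35°. The end of compound R lies at 0.3 kcal/mol against the start, which counts as level. Each molecule has a single located transition state here, and more may exist.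

Set side by side, these values answer the question. The barriers rise in the order compound R, compound Q, compound P.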